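The substrate consists of two benzene rings joined by a single bond, and the step is drawn as `O=[N+]([O-])c1ccc(-c2ccc[c:8]([N+:4]#[C-:2])c2)cc1>>O=[N+]([O-])c1ccc(-c2ccc[c:8]([C:2]#[N:4])c2)cc1`. In the left-hand structure, the reacting atoms are C8, a ring carbon, and the two atoms of the group that it carries. N4 is bonded directly to C8, and C2 is the terminal carbon, bonded only to N4. N4 bears a formal positive charge and C2 a formal negative charge. The two ring neighbours of C8 are carbons that each carry a hydrogen. The second benzene ring stands meta to C8, and it bears a nitro group para to the bond between the rings. In the right-hand structure, C2 is bonded to C8, N4 is the terminal atom, and the two formal charges of that group are gone. The nitro group and the ring positions are drawn unchanged.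

The step drawn here, read from left to right, is a rearrangement of an isocyanide to a nitrile.

C8-C2 forms and C8-N4 breaks, while the triple bond within the group is drawn on both sides. What the drawings leave open can be put as questions. How high is the climb between the two ends of the path? Where on the path does the transition state lie? In what manner do the bonds change, and where does each of them reach its midpoint?

Two conventions apply to all that comes next. The level is B3LYP-D3(BJ)/def2-SVP in the gas phase and the energies are given in electronic energy, unless something else is named; a barrier is counted from the minimum at the reactant end of the path. Also, by bond order is meant the Wiberg bond order in the IAO basis, by charge the IAO charge.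

The atoms to look at are C8 and its two partners, and the quantities to read are the distance from C8 to each partner and the bond order that goes with it. 4% into the stretch of the path in which the bonds change, the electronic energy at B3LYP-D3(BJ)/def2-SVP in the gas phase stands at 19.8 kcal/mol above the minimum at the reactant end of the path; C8-C2 is 2.26 Å long (bond order 0.06), C8-N4 is 1.43 Å long (0.96).

The next place to look is the summit of the energy profile. Where does this saddle point sit? The transition state lies at 63% of the stretch of the path in which the bonds change. At that place the same two distances at C8 are read again. 63% into the stretch of the path in which the bonds change, the electronic energy at B3LYP-D3(BJ)/def2-SVP in the gas phase stands at 42.2 kcal/mol above the minimum at the reactant end of the path; C8-C2 is 1.64 Å long (bond order 0.68), C8-N4 is 1.78 Å long (0.45). Judged by how far the bond changes have come, the transition state is late.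

For the height of the climb, the calculation finds a barrier of 42.2 kcal/mol in electronic energy above the minimum at the reactant end of the path at B3LYP-D3(BJ)/def2-SVP in the gas phase. Beside it stands a barrier of 37.1 kcal/mol in electronic energy above the minimum at the reactant end of the path at ωB97M-V/def2-TZVP//B3LYP-D3(BJ)/def2-SVP in the gas phase.

As for the manner of the change, along the path the bonds change in one stage. And the midpoint of each bond? C8-C2 is half changed at 54% of the stretch of the path in which the bonds change, and C8-N4 is half changed at 56% of that stretch.

The two distances at C8 and their bond orders are to be read once again. 97% into the stretch of the path in which the bonds change, the electronic energy at B3LYP-D3(BJ)/def2-SVP in the gas phase stands at 22.3 kcal/mol above the minimum at the reactant end of the path; C8-C2 is 1.49 Å long (bond order 0.99), C8-N4 is 2.20 Å long (0.06).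

At 97% of that stretch the path is not yet at its end: the energy there lies 41.4 kcal/mol above the minimum at the product end of the path. The step has a reaction energy of -19.1 kcal/mol in electronic energy between the minima at the two ends of the path at B3LYP-D3(BJ)/def2-SVP in the gas phase.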